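Drawing first: `CC(C)(C)[C:3](=[O:8])[SiH3:5]>>CC(C)(C)[C:3][O:8][SiH3:5]`. C3 carries O8 as a carbonyl, the silyl group through Si5, and a tert-butyl group, which is one carbon with three methyl groups on it. The partner is `[O:8]=[C:3]([SiH3:5])c1ncco1`, with an oxazol-2-yl ring in that spot. That ring has five atoms, and its oxygen and its nitrogen are both bonded to the ring carbon that holds the carbonyl. Nothing else differs between the two. Reading across the arrow, Si5-O8 forms, Si5-C3 breaks and C3-O8 drops to a single bond, so silicon moves from carbon to oxygen and C3 ends up with two neighbours. The changed group sits directly on an atom that loses a bond.

The forecaster reasoned that the tert-butyl group would give the forming carbene centre no conjugative help. It expected the oxazol-2-yl ring to delocalize the emptying orbital on C3. The forecaster argued that the ring nitrogen would offer its lone pair to the migrating silicon. Conjugation with the ring should also settle the reactant carbonyl somewhat, but the forecaster judged that the carbene centre would gain more. The forecaster concluded that the oxazol-2-yl member would have the lower barrier, and it guessed a figure for the gap.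

Convention for these notes: unless something else is named, an energy here is an electronic energy at ωB97M-V/def2-TZVP on geometries from B3LYP-D3(BJ)/def2-SVP in the gas phase, and a barrier is counted from the reactant at its lowest located minimum. On the direction, the blind forecast that the oxazol-2-yl member would have the lower barrier does not hold: the barrier in electronic energy above the reactant at its lowest located minimum at ωB97M-V/def2-TZVP//B3LYP-D3(BJ)/def2-SVP in the gas phase for the tert-butyl member, 30.2 kcal/mol, is lower than that for the oxazol-2-yl member, 33.5 kcal/mol. The blind forecast of 6.0 kcal/mol for the gap by which the oxazol-2-yl member would lie below the other, both barriers taken in electronic energy above the reactant at its lowest located minimum at ωB97M-V/def2-TZVP//B3LYP-D3(BJ)/def2-SVP in the gas phase, came out 9.3 kcal/mol too large. Setting the pair side by side, the barrier in electronic energy above the reactant at its lowest located minimum at ωB97M-V/def2-TZVP//B3LYP-D3(BJ)/def2-SVP in the gas phase of the tert-butyl member lies 3.3 kcal/mol below that of the oxazol-2-yl member. For a second look at these two barriers, the barrier in electronic energy above the reactant at its lowest located minimum at B3LYP-D3(BJ)/def2-SVP in the gas phase for the oxazol-2-yl member, 39.4 kcal/mol, is higher than that for the tert-butyl member, 37.7 kcal/mol.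

Now the transition states, one bond at a time. By bond order is meant the Wiberg bond order in the IAO basis, at B3LYP-D3(BJ)/def2-SVP. The group was changed on C3, and Si5-C3 is the bond at C3 that breaks. How far has silicon moved off C3? Si5-C3 at the transition state of the tert-butyl member, 2.10 Å, is longer than that bond at the transition state of the oxazol-2-yl member, 2.01 Å. In terms of bond order, the share of its change in bond order that Si5-C3 has made at the transition state of the oxazol-2-yl member, 43%, is smaller than that at the transition state of the tert-butyl member, 58%. Then the other end of the silicon bridge: how close has it come to O8? Si5-O8 at the transition state of the oxazol-2-yl member, 1.86 Å, is longer than that bond at the transition state of the tert-butyl member, 1.80 Å. For the same bond, the share of its change in bond order that Si5-O8 has made at the transition state of the oxazol-2-yl member, 55%, is smaller than that at the transition state of the tert-butyl member, 70%. Placing each saddle point on its path, the transition state of the oxazol-2-yl member is central, and the transition state of the tert-butyl member is late. At the far side of the step, the reaction energy in electronic energy between the separate, relaxed molecules of the two sides at ωB97M-V/def2-TZVP//B3LYP-D3(BJ)/def2-SVP in the gas phase for the oxazol-2-yl member, 28.7 kcal/mol, and that for the tert-butyl member, 28.9 kcal/mol, are about the same.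

Does the Si5-C3 distance at the transition state go along with the barrier here?

In this pair the lower barrier in electronic energy above the reactant at its lowest located minimum at ωB97M-V/def2-TZVP//B3LYP-D3(BJ)/def2-SVP in the gas phase goes with the longer Si5-C3 distance at the transition state.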